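We begin at the reactant end of the path, so put the two molecules on the board, with their labels: `C=C[C:3]#[N+:4][O-:8].CN(C)[C:7]#[C:1]C>>C=C[c:3]1[n:4][o:8][c:1](C)[c:7]1N(C)C`.

As drawn, from left to right, this step is a 1,3-dipolar cycloaddition of a nitrile oxide to an alkyne.

Take the nitrile oxide, `C=C[C:3]#[N+:4][O-:8]`. Its chain runs from a vinyl group to C3, from C3 by a triple bond to N4, and from N4 to O8. N4 carries a formal positive charge and O8 a formal negative charge, so you can read C3 and O8 as the two ends of a three-atom chain. Now take the alkyne, `C[C:1]#[C:7]N(C)C`. C7 carries the dimethylamino group, C1 carries a methyl group, and a triple bond joins C7 to C1.

Turn to the right-hand side, `C=C[c:3]1[n:4][o:8][c:1](C)[c:7]1N(C)C`. You find a ring of five atoms, running C3, N4, O8, C1, C7 and back to C3. The vinyl group stays on C3, the methyl group on C1 and the dimethylamino group on C7. Two new bonds close that ring. C3-C7 joins the carbon end of the nitrile oxide to the carbon of the alkyne that bears the nitrogen group, and O8-C1 joins the oxygen end to the carbon that bears the methyl group. C3-N4 and C7-C1, triple bonds as drawn on the left, are ring bonds on the right. Neither molecule loses an atom.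

Now to the path itself: here the level is B3LYP-D3(BJ)/def2-SVP in the gas phase, energies are told in electronic energy and a barrier is measured from the complex of the two partners, save where something else is named. As for the bonds, the charges are IAO charges and the bond orders are of Wiberg's kind, in the IAO basis.

Put your eye on the two gaps, C3-C7 and O8-C1, on the climb: the point at 2% of the stretch of the path in which the bonds change has an electronic energy at B3LYP-D3(BJ)/def2-SVP in the gas phase of 18.6 kcal/mol above the complex of the two partners, with 2.57 Å for C3-C7 (bond order 0.07), 2.46 Å for O8-C1 (0.06).

Where does the transition state lie? The transition state is reached at 24% of the stretch of the path in which the bonds change.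

How high is that saddle point? The climb comes out as a 24.5 kcal/mol barrier at B3LYP-D3(BJ)/def2-SVP in the gas phase, in electronic energy, above the complex of the two partners. Right beside it stands a 27.5 kcal/mol barrier at ωB97M-V/def2-TZVP//B3LYP-D3(BJ)/def2-SVP in the gas phase, in electronic energy, above the complex of the two partners.

And how far have the two forming bonds come at that saddle point? At the transition state the two forming bonds stand, on average, at 21% of their change in bond order; under 40% counts as early and over 60% as late, so it is early; the per cent of the stretch measures something else, the place on the way. The path has a single stage.

Now go on down the path and keep your eye on the same atoms, C3 and C7, O8 and C1: the point at 74% of the stretch of the path in which the bonds change has an electronic energy at B3LYP-D3(BJ)/def2-SVP in the gas phase of 21.3 kcal/mol below the complex of the two partners, with 1.72 Å for C3-C7 (bond order 0.92), 1.73 Å for O8-C1 (0.82). At 74% of that stretch the path is not yet at its end: the energy there lies 49.9 kcal/mol above the minimum at the product end of the path. For the step as a whole, the calculation gives a -71.2 kcal/mol reaction energy at B3LYP-D3(BJ)/def2-SVP in the gas phase, in electronic energy, between the minima at the two ends of the path.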